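What has to change in `c1ccc([C@@H:1]2C[CH:9]=[CH:5][CH:8]=[CH:2]2)nc1` to give `c1ccc([C:1]2=[CH:2][CH:8]=[CH:5][CH2:9]C2)nc1`? H1-C1 breaks and H1-C9 forms: one hydrogen leaves one ring carbon and arrives at another. C1 is the carbon that carries the pyridyl group, and C9 is the end of the chain of alkene carbons that runs from C2 through C8 and C5. The double bonds have to move along with the hydrogen. C1-C2 rises to a double bond, C2-C8 drops to a single bond, C8-C5 rises to a double bond, and C5-C9 drops to a single bond. The six-membered carbocycle and the pyridine ring stay as drawn, and in the product C1 is an alkene carbon next to the pyridyl group.

That much is read from the drawings. What they leave open is the height of the saddle point between the two minima, and a height means something only once its terms are fixed. What kind of energy, which level, which zero? In what follows, energies are given in electronic energy at B3LYP-D3(BJ)/def2-SVP in the gas phase, unless something else is named, and a barrier is counted from the reactant at its lowest located minimum. The saddle point and both minima were optimised at that level, and the other levels are single points on those structures.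

How high is the climb at the geometry's own level? For the hydrogen shift the calculation finds a barrier in electronic energy above the reactant at its lowest located minimum at B3LYP-D3(BJ)/def2-SVP in the gas phase that comes to 38.7 kcal/mol. And where does the product lie against the reactant? The same level yields a reaction energy of -5.6 kcal/mol in electronic energy between the separate, relaxed molecules of the two sides at B3LYP-D3(BJ)/def2-SVP in the gas phase.

A sceptic then asks how firmly these two numbers are tied to that one level. Take the other basis set first and keep the rest of the name. The single points give a barrier in electronic energy above the reactant at its lowest located minimum at B3LYP-D3(BJ)/def2-TZVP//B3LYP-D3(BJ)/def2-SVP in the gas phase that comes to 39.7 kcal/mol. For the two minima they give a reaction energy of -5.0 kcal/mol in electronic energy between the separate, relaxed molecules of the two sides at B3LYP-D3(BJ)/def2-TZVP//B3LYP-D3(BJ)/def2-SVP in the gas phase.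

What remains is the third level, named after another functional. Here the hydrogen shift has a barrier in electronic energy above the reactant at its lowest located minimum at PBE0-D3(BJ)/def2-TZVP//B3LYP-D3(BJ)/def2-SVP in the gas phase that comes to 37.3 kcal/mol. Its product side comes with a reaction energy of -5.1 kcal/mol in electronic energy between the separate, relaxed molecules of the two sides at PBE0-D3(BJ)/def2-TZVP//B3LYP-D3(BJ)/def2-SVP in the gas phase. How does that barrier stand against the one found at the geometry's own level? As computed, going from B3LYP-D3(BJ)/def2-SVP to PBE0-D3(BJ)/def2-TZVP//B3LYP-D3(BJ)/def2-SVP, in electronic energy in the gas phase, lowers the barrier, counted from the reactant at its lowest located minimum, by 1.4 kcal/mol.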